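`[CH2:1]=[CH:4][CH:5]=[CH2:7].O=C/[CH:9]=[CH:8]/C(F)(F)F>>O=C[C@@H:9]1[CH2:1][CH:4]=[CH:5][CH2:7][C@H:8]1C(F)(F)F`

`[CH2:1]=[CH:4][CH:5]=[CH2:7].O=C/[CH:9]=[CH:8]/c1ccco1>>O=C[C@H:9]1[CH2:1][CH:4]=[CH:5][CH2:7][C@@H:8]1c1ccco1`

The two reactions shown share their class: either one, taken from left to right as drawn, is a Diels-Alder reaction.

Both the trifluoromethyl member and the 2-furyl member start from butadiene, whose four-carbon chain runs C1, C4, C5, C7. Its partner on the left-hand side is in each case an aldehyde with a carbon-carbon double bond between C9 and C8, and the formyl group stands on C9. The right-hand side of each reaction holds one molecule, with a six-membered ring that runs C9, C1, C4, C5, C7, C8 and back to C9. Two bonds are new there: C1-C9 and C7-C8 form and close the ring. C1-C4, C5-C7 and C9-C8, double on the left, each drop to a single bond. C4-C5, single on the left, rises to a double bond. The one group that is changed stands on C8. In the trifluoromethyl member it is a carbon bearing three fluorines. In the 2-furyl member it is a five-membered ring with one oxygen, bonded to C8 through the ring carbon next to that oxygen. On the left-hand side the group sits directly on C8, an atom of the double bond C9-C8. On the right-hand side it sits directly on C8 as well, a ring atom that carries the new bond C7-C8 and is next to C9.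

Right-hand side less left-hand side, taken between the separate, relaxed molecules of the two sides: that is either member's reaction energy; the four reaction energies are computed at B3LYP-D3(BJ)/def2-SVP for the gas phase; the structures of reactants and products were optimised once, at B3LYP-D3(BJ)/def2-SVP, and their harmonic frequencies come from that level too; two reaction energies within 1.0 kcal/mol of each other are too close to call; otherwise the more negative one is named as the lower; free energy is meant at 298.15 K, with each molecule as an ideal gas at 1 atm; both reactions join two molecules into one; the entropy lost with the free motion of two molecules enters only the free energy, with a plus sign.

In electronic energy the trifluoromethyl member shows a reaction energy of -49.6 kcal/mol, the 2-furyl member one of -36.3 kcal/mol; the two differ by 13.3 kcal/mol, with the trifluoromethyl member the lower.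

For the reaction energy in free energy the calculation returns -30.3 kcal/mol for the trifluoromethyl member and -18.6 kcal/mol for the 2-furyl member: a difference of 11.7 kcal/mol, and the trifluoromethyl member lies lower.

The difference, the 2-furyl member's reaction energy less the trifluoromethyl member's, is what a formal exchange would cost or give: the 2-furyl member's reaction forwards together with the trifluoromethyl member's backwards.

Between electronic energy and free energy the shifts in reaction energy are +19.3 kcal/mol for the trifluoromethyl member, +17.7 kcal/mol for the 2-furyl member: the difference goes from +13.3 kcal/mol to +11.7 kcal/mol, a change of 1.6 kcal/mol.

For 3,577 pairs from 3,821 reactions of the class, the median sizes are 18.9 kcal/mol for the shift of a reaction energy and 0.4 kcal/mol for the change of a difference; in eight pairs out of ten the change stays at 0.8 kcal/mol or less; a lower member is named in electronic energy in 2,301 pairs; in free energy that member stays lower in 2,071, gives way in none, and the call is too close in 230; this pair is part of that count.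

If a further pair from the class is to be judged, the difference in electronic energy is kept as the estimate in free energy, with 0.8 kcal/mol either way covering eight cases out of ten; of the 2,301 ranked pairs the ranking survives in 2,071; for a single reaction energy the median shift is 18.9 kcal/mol, two times the difference's 0.4 kcal/mol or more; the 0.8 kcal/mol reflects how the differences scatter, not how accurate the harmonic treatment is.

This pair's own difference changes by 1.6 kcal/mol between the two settings, outside the rule's 0.8 kcal/mol; and the trifluoromethyl member keeps the lower reaction energy from electronic energy to free energy.

How often such an estimate holds was counted on some computed cases of the class; for further cases it may hold less often.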